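`[H]/[N:6]=[C:2](/C)[C:3](C)(N)[CH:4]=O`

Four reacting atoms, N6, C2, C3 and C4, form the ring at the saddle point in which the bonds of this step change: `[H]/[N:6]=[C:2](/C)[C:3](C)(N)[CH:4]=O>>C/[C:2]([NH:6][CH:4]=O)=[C:3](/C)N`. In this step a carbon-nitrogen bond forms, a carbon-carbon bond breaks, a carbon-carbon single bond becomes a double bond and a carbon-nitrogen double bond becomes a single bond; the steps of its class, steps that start from one molecule, taken from a public data set and computed anew, all share this pattern of bonds between the same elements. Membership goes by the changing bonds and by which of them share an atom, not by what else the molecule bears; the largest member has 10 non-hydrogen atoms. The reactant is an open-chain molecule with an imine at one end and an aldehyde at the other. N6 bears one hydrogen and is doubly bonded to C2. C2 carries a methyl group and is joined by a single bond to C3. C3 is a quaternary carbon: beside C2 it holds a methyl group, an amino group and the aldehyde carbon C4, which bears one hydrogen and a doubly bonded oxygen. N6 and C4 are unbonded in this structure, with C2 and C3 between them. In the step, N6-C4 forms and C3-C4 breaks: the formyl group now stands on nitrogen in place of carbon. C2-C3 rises to a double bond, and N6-C2 drops to a single bond. The product is an open-chain formamide whose nitrogen N6 bears C2, C4 and one hydrogen; the new double bond has a methyl group and N6 on C2, a methyl group and the amino group on C3. In this class one molecule passes through the saddle point; level, geometries and harmonic frequencies: B3LYP-D3(BJ)/def2-SVP, gas phase; both barriers count from the minimum at the reactant end of the path. The zero-point energy is the vibrational energy left at absolute zero; the saddle point's share less the starting point's is added to the electronic barrier. This step's barrier goes from 48.8 kcal/mol in electronic energy to 47.1 kcal/mol with zero-point energy: by -1.7 kcal/mol. 281 of this class's steps give a median correction of -2.1 kcal/mol; their middle four fifths span -3.2 kcal/mol to -1.4 kcal/mol; the step told here lies inside that range. To estimate a further step of this class, take 2.1 kcal/mol off its electronic barrier and expect to be within 1.1 kcal/mol, as for at least four in five counted steps. Tried on this step: 48.8 kcal/mol with 2.1 kcal/mol taken off comes to 46.7 kcal/mol; the calculation gives 47.1 kcal/mol: 0.4 kcal/mol off, inside the margin.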